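The forecaster had a drawing to go on, the list of bonds that change and the question being asked, and it had no number from any calculation. The drawing is this: `O=C(O)CN1C(=O)[C@@H]([N:4](CCC[CH2:5][Br:3])[C@H](CCc2ccccc2)C(=O)O)C[S@@+]([O-])c2ccccc21>>O=C(O)CN1C(=O)[C@@H]([N+:4]2([C@H](CCc3ccccc3)C(=O)O)CCC[CH2:5]2)C[S@@+]([O-])c2ccccc21.[Br-:3]`. What happens here is a displacement of bromide by an amine of the same chain, which closes a ring. N4 carries a four-carbon chain, and the far carbon of that chain, C5, bears Br3. The product holds a five-membered ring with a positively charged nitrogen, next to a bromide ion. The new bond N4-C5 forms, and C5-Br3 breaks.

The forecaster reasoned that a neutral molecule would separate here into a cation and an anion. In the gas phase that separation should be costly, and the forecaster expected a late transition state with the carbon-bromine bond strongly stretched. The forecaster thought N4 a poor nucleophile with two branched neighbours. The acid and lactam carbonyl groups on those neighbours should pull electron density away and hinder the attack. The tether should also bend the alignment of nitrogen, carbon and bromine somewhat away from a straight line. All of this was expected to raise the barrier. The forecaster expected the ring closure itself to cost little. The two acid protons might reach the departing bromide, and the forecaster thought the sulfoxide and carbonyl groups could steady the growing positive charge. From that balance it guessed a free energy barrier, and it guessed a length for each changing bond at the saddle point. It expected N4-C5 to be fairly advanced and C5-Br3 to be stretched beyond its normal length.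

The neural network potential OrbMol v2 yielded energies and coordinates. For the energies, the scale is gas-phase free energy (Grimme's treatment of low modes, 1 atm and 298 K), from the minimum on the reactant side. The calculation puts the step at a barrier of 36.7 kcal/mol. The blind forecast of 25.0 kcal/mol for the barrier ended up 11.7 kcal/mol too low. Next comes a reaction energy of 16.7 kcal/mol, from the first minimum to the last, with the products still together as an ion pair. The path started from a single starting conformer.

Now the bond that breaks. The reactant shows C5-Br3 at 1.95 Å at the reactant end of the path. The computed saddle point shows C5-Br3 of length 2.63 Å at the transition state. The guess of 2.55 Å for C5-Br3 ended up 0.08 Å too short. Wiberg bond orders are those of GFN2-xTB. The same saddle point carries a bond order of 0.48 for C5-Br3 at the saddle point.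

Now the new bond. The product shows N4-C5 at 1.55 Å at the path's product end. In the computed saddle point there is a bond order of 0.37 for N4-C5 in the transition state and an N4-C5 distance of 1.97 Å in the transition state. The forecast of 2.05 Å for N4-C5 proved 0.08 Å too long. The potential mimics ωB97M-V with def2-TZVPD. The reaction energy is uphill only because nothing solvates the ions in the gas phase: in a polar solvent such a ring closure runs downhill, to the ammonium salt.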